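The groups at the reacting atoms can be read from the reaction as drawn: `Fc1cccc([C@:1]23O[C@H:2]([CH:8]=[CH:5]2)[C:6](C(F)(F)F)=[C:3]3C(F)(F)F)c1>>Fc1cccc(-[c:1]2o[cH:2][cH:8][cH:5]2)c1.FC(F)(F)[C:6]#[C:3]C(F)(F)F`. The step drawn here, read from left to right, is a retro-Diels-Alder loss of an alkyne from a 7-oxanorbornadiene to a furan.

The reactant `Fc1cccc([C@@:1]23[CH:5]=[CH:8][C@@H:2](O2)[C:6](C(F)(F)F)=[C:3]3C(F)(F)F)c1` is a bicycle with two bridgeheads, C1 and C2, joined by three bridges. One bridge is a lone oxygen atom, bonded to both C1 and C2. The second bridge consists of C5 and C8, joined by a double bond, and each of these two carbons carries one hydrogen. The third bridge consists of C3 and C6, also joined by a double bond, and each of these two carbons carries a trifluoromethyl group. C1 is bonded to C3 and C5, and C2 is bonded to C6 and C8. The bridgeheads differ in their fourth substituent: C1 bears a phenyl ring with a fluorine atom meta to the point of attachment, and C2 bears a hydrogen. The six carbons of the bicycle make up a six-membered ring, spanned by the oxygen atom. Both bridgeheads are drawn as stereocentres.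

One molecule of reactant gives two molecules of product. Two bonds break, C1-C3 and C2-C6, and each of them joins a bridgehead to a carbon bearing a trifluoromethyl group. C6-C3 rises to a triple bond. C1-C5 rises to a double bond, C8-C2 rises to a double bond, and C5-C8 drops to a single bond. The oxygen atom stays bonded to C1 and C2. The newly aromatic five-membered ring is that of the furan `Fc1cccc(-[c:1]2[cH:5][cH:8][cH:2]o2)c1`, with the fluorophenyl ring on C1 and no stereocentre. The second product is the alkyne `FC(F)(F)C#CC(F)(F)F`, with a trifluoromethyl group at each end of its triple bond.

Both barriers count from the reactant at its lowest located minimum, at B3LYP-D3(BJ)/def2-SVP, with geometries and harmonic frequencies of that level, as an ideal gas at 298.15 K and 1 atm; in this class one molecule passes through the saddle point. A Gibbs free energy of activation adds to the electronic barrier the changes in zero-point energy, thermal enthalpy and, times minus the temperature, entropy. A correction of -3.0 kcal/mol leads from 28.6 kcal/mol in electronic energy to 25.6 kcal/mol in free energy. By itself the entropy term is -1.5 kcal/mol: on one molecule's way to the saddle point, translation and nearly all rotation stay as they were. Over 196 counted reactions of the class: a median of -3.8 kcal/mol, -4.4 kcal/mol to -3.0 kcal/mol for four in five; here it lies at the upper end of that range. What to try on a further reaction of the class: take off 3.8 kcal/mol, allow a margin of 0.8 kcal/mol; at least four cases in five stayed inside that. Here: 24.8 kcal/mol with the median correction, 25.6 kcal/mol by the calculation: 0.8 kcal/mol apart, inside the margin.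

How often such an estimate holds was counted on some computed cases of the class; for further cases it may hold less often.

B3LYP-D3(BJ)/def2-SVP puts this step's electronic barrier too low: on the same geometries ωB97M-V/def2-TZVP gives 35.7 kcal/mol.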